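We start at the board with a ring of six atoms, and the reaction that closes it is `CC/[CH:7]=[CH:6]/[CH:4]=[O:9].CO/[CH:2]=[CH:5]\C>>CC[C@@H:7]1[CH:6]=[CH:4][O:9][C@H:2](OC)[C@@H:5]1C`. As drawn, from left to right, this step is a hetero-Diels-Alder reaction of a heterodiene with an alkene. Let us walk round the ring: C7, C6, C4, O9, C2, C5. C7 carries the ethyl group, C5 the methyl group and C2 the methoxy group. C7-C5 forms and O9-C2 forms. C4-O9 drops to a single bond, C7-C6 drops to a single bond and C5-C2 drops to a single bond, while C6-C4 rises to a double bond. The transition state is endo, with the methyl group as the reference group.

What do we mean when we speak of the barrier of this one saddle point? How high is it, counted from where, and how far does the figure move when we keep the geometries and change the method?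

Now to the energies. The setting, unless another is named: electronic energy, ωB97M-V/def2-TZVP//B3LYP-D3(BJ)/def2-SVP, the gas phase, with a barrier measured from the separated molecules. We begin with the two molecules apart. This saddle point has a barrier that comes to 18.7 kcal/mol above the separated molecules, in electronic energy at ωB97M-V/def2-TZVP//B3LYP-D3(BJ)/def2-SVP in the gas phase. The two partners also meet in a complex at the reactant end of the path, a minimum of its own. Taking that minimum as our zero, we write down a barrier that comes to 22.4 kcal/mol above the complex of the two partners, in electronic energy at ωB97M-V/def2-TZVP//B3LYP-D3(BJ)/def2-SVP in the gas phase. How far apart do the two zeros lie on the level of the geometries? Counted from the complex of the two partners the barrier in electronic energy at B3LYP-D3(BJ)/def2-SVP in the gas phase is 6.2 kcal/mol higher than counted from the separated molecules. One caution: in a basis of this size each partner borrows the other's basis functions once the two are close, which lowers the complex and the transition state by a few kcal/mol against the separated molecules (basis-set superposition).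

Now we leave the geometries alone and change the method. What does each method make of the same saddle point? On the geometries optimised at B3LYP-D3(BJ)/def2-SVP, the saddle point's and those of the minima on both sides, the barrier in electronic energy above the separated molecules in the gas phase comes to 12.1 kcal/mol at B3LYP-D3(BJ)/def2-SVP, 21.2 kcal/mol at B3LYP/6-31G(d), 14.4 kcal/mol at M06-2X/6-31G(d), 18.7 kcal/mol at M06-2X/def2-TZVP and 18.7 kcal/mol at ωB97M-V/def2-TZVP. Three shifts go on the board beside these, each against the level the geometries came from. Going from B3LYP-D3(BJ)/def2-SVP to B3LYP/6-31G(d)//B3LYP-D3(BJ)/def2-SVP, in electronic energy in the gas phase, raises the barrier, counted from the separated molecules, by 9.1 kcal/mol. On the next line, going from B3LYP-D3(BJ)/def2-SVP to M06-2X/6-31G(d)//B3LYP-D3(BJ)/def2-SVP, in electronic energy in the gas phase, raises the barrier, counted from the separated molecules, by 2.3 kcal/mol. On the third line, going from B3LYP-D3(BJ)/def2-SVP to M06-2X/def2-TZVP//B3LYP-D3(BJ)/def2-SVP, in electronic energy in the gas phase, raises the barrier, counted from the separated molecules, by 6.6 kcal/mol.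

Last comes the surrounding medium, on the level of the geometries. The barrier, counted from the separated molecules, rises by 1.9 kcal/mol on the way from the gas phase into a conductor-like polarizable continuum model of acetonitrile, at B3LYP-D3(BJ)/def2-SVP, in electronic energy. Next to that, the barrier, counted from the separated molecules, rises by 2.2 kcal/mol on the way from the gas phase into the SMD (solvation model based on density) continuum model of acetonitrile, at B3LYP-D3(BJ)/def2-SVP, in electronic energy. For a second solvent, the barrier, counted from the separated molecules, rises by 2.1 kcal/mol on the way from the gas phase into the SMD (solvation model based on density) continuum model of toluene, at B3LYP-D3(BJ)/def2-SVP, in electronic energy.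

Where does the path end once the ring has closed? The step has a reaction energy that comes to -24.2 kcal/mol between the minima at the two ends of the path, in electronic energy at B3LYP-D3(BJ)/def2-SVP in the gas phase. The step also has a reaction energy that comes to -28.1 kcal/mol between the minima at the two ends of the path, in electronic energy at ωB97M-V/def2-TZVP//B3LYP-D3(BJ)/def2-SVP in the gas phase.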